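On one side of this reaction stands a ketone whose carbonyl carbon bears a methyl group and a methylene group, and the methylene is attached to an allene that ends in two methyl groups: `C[C:2](=O)[CH2:8]C=[C:6]=[C:4](C)C>>C[C:2](=O)[C:4](C)(C)[C:6]1=C[CH2:8]1`. The bonds that change in this step: two carbon-carbon bonds form, a carbon-carbon bond breaks and a carbon-carbon double bond becomes a single bond; the members of its class, steps that start from one molecule, drawn from a public data set and recomputed here, share this pattern. Of a structure only the changing bonds, and which of them have an atom in common, decide on membership; 10 non-hydrogen atoms is the largest member's size.

Which atoms react? C2 is the carbonyl carbon, bearing the oxygen and a methyl group. C8 is the methylene, bonded to C2 and to the hydrogen-bearing end of the allene. C6 is the central allene carbon. C4 is the far end of the allene, bearing both methyl groups.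

Which bonds change, and between which atoms? C8-C2 breaks, and C8-C6 forms, which moves the methylene from the carbonyl carbon onto the central allene carbon. C2-C4 forms, joining the carbonyl carbon to the dimethyl end. C4-C6 drops to a single bond.

What shape do these atoms take at the saddle point? C2, C4, C6 and C8 form a ring of four atoms there.

What is new in the product? A three-membered carbon ring, built from C6, C8 and the carbon that bore the allene's hydrogen, with a double bond from C6 to that carbon. C4 now bears C2, C6 and its two methyl groups.

In this class one molecule passes through the saddle point; its barriers here are measured from the minimum at the reactant end of the path, at B3LYP-D3(BJ)/def2-SVP, gas phase, on that level's own geometries and harmonic frequencies. The energy that vibrations keep at absolute zero, the zero-point energy, differs between starting point and saddle point: that difference is added to the electronic barrier. This step has an electronic barrier of 78.3 kcal/mol; with zero-point energy it stands at 76.7 kcal/mol: a correction of -1.6 kcal/mol. 257 of this class's steps give a median correction of -2.0 kcal/mol; their middle four fifths span -3.1 kcal/mol to -1.3 kcal/mol; the step told here lies inside that range. An estimate for a further step of the class: its electronic barrier with 2.0 kcal/mol taken off, give or take 1.1 kcal/mol; at least four counted steps in five bear that out. Applied here the rule yields 76.3 kcal/mol, the calculation 76.7 kcal/mol; that leaves 0.4 kcal/mol, which is inside the margin.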